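`c1cc(-n2c(n[cH:7][c:6]2[NH:5][C:4](=[O:3])[c:2]2ccc(OC)c(OC)c2)SCc2c(F)cccc2F)ccc1F`

A: Start with the rings. A dimethoxyphenyl ring carries the carbonyl carbon C4, C4 is bonded to N5, and N5 sits on C6 of an imidazole ring. That imidazole holds a fluorophenyl ring on one nitrogen and, through sulfur and a methylene carbon, a difluorophenyl ring. `c1cc(-n2c(n[cH:7][c:6]2[NH:5][C:4](=[O:3])[c:2]2ccc(OC)c(OC)c2)SCc2c(F)cccc2F)ccc1F`

B: Which bond moves?

A: The bond C4-N5 turns, with H5 and C6 carried round on N5. The step is a turn around the bond from carbon to nitrogen of an N-aryl amide.

B: Where do the figures come from?

A: Behind coordinates and energies stands a neural network potential, OrbMol v2.

B: The forecaster was given the structures, the kind of step and a remark on the starting form, and no number. It read H5 as eclipsing O3, which put C6 on the same side as C2, with the aromatic rings facing each other in the crowded cis form of a secondary amide. It took the end form, with C6 beside O3, for the ordinary trans arrangement, and it judged that relief of the crowding and a possible contact between O3 and the hydrogen on C7 would carry the step downhill, while some stacking at the start, near the fluorophenyl ring, paid back part of the gain. It traced the barrier to lost donation from nitrogen into the carbonyl. It reasoned that the imidazole ring competing for the electrons of nitrogen and the electron-rich dimethoxyphenyl ring feeding the carbonyl both weakened the amide link, and that starting from the strained cis form took the barrier down further. At the saddle it pictured C4-N5 losing partial double-bond character and stretching as nitrogen went pyramidal.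

A: And the calculation? H5 and C6 trade places: H5 is on the side of O3 in the first minimum, C6 in the second minimum. Gas-phase electronic energy is meant, counted from the starting minimum, where nothing else is named. The step has to clear a barrier of 10.3 kcal/mol in electronic energy. The path was followed from one initial conformer. The same passage carries a free energy barrier of 11.1 kcal/mol at 298 K and one atmosphere (low modes after Grimme). The guess of 14.0 kcal/mol for the barrier in electronic energy ended up 3.7 kcal/mol too high. The second minimum faces a barrier of 13.4 kcal/mol in electronic energy for the way back.

B: And the overall energy change?

A: The step ends 3.1 kcal/mol below its start in electronic energy. For the end minus the start in electronic energy the forecast stood at -3.0 kcal/mol, 0.1 kcal/mol too high. In free energy at 298 K, the end minus the start is -2.3 kcal/mol.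

B: What shape does the saddle take?

A: In the first minimum C4-N5 is 1.39 Å, at the transition state 1.46 Å, in the second minimum 1.38 Å. On the axis at the transition state the forecaster gave 1.44 Å, which is 0.02 Å too short. At the transition state the total of the bond angles around N5 comes to about 335°; it is 359° in the first minimum and 359° in the second minimum. Just one of the two ways over the top was computed. The torsion angle O3-C4-N5-H5 reads 66° in the transition state, against about 0° in the first minimum and about -175° in the second minimum. At the transition state the torsion O3-C4-N5-C6 comes to -59°; it is about -165° in the first minimum and about 15° in the second minimum. At the transition state H5 and C6 straddle the carbonyl plane and lean toward O3.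

B: Does anything else move?

A: C2-C4 turns as well on the way, and the group joined through N5-C6 turns as well. The departure from flat about N5-C6 reads about 75° in the transition state, against about 55° in the first minimum and about 85° in the second minimum. C4-C2 comes to 1.48 Å at the saddle point, against 1.49 Å in the first minimum and 1.49 Å in the second minimum. C4-O3 is 1.21 Å at all three points.

B: And the standard behind those figures?

A: OrbMol v2 was trained to match ωB97M-V with def2-TZVPD.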